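`C[C:2](C#N)=[N+:9]=[N-:1].C1CC[C:4](=[S:3])C1`

C2-S3 and N1-C4 are the two bonds that have to be made in `C[C:2](C#N)=[N+:9]=[N-:1].C1CC[C:4](=[S:3])C1>>C[C@@:2]1(C#N)[N:9]=[N:1][C:4]2(CCCC2)[S:3]1`. The step drawn here, read from left to right, is a 1,3-dipolar cycloaddition of a diazo compound to a thiocarbonyl group. The diazo compound has a chain of three atoms, C2, N9 and N1. C2 carries a methyl group and a cyano group, N9 in the middle has the formal positive charge, and N1 at the end has the formal negative charge. The partner is a thioketone: S3 is double-bonded to C4, and C4 belongs to a five-membered carbon ring whose other four atoms are methylene groups. C2 and N1 are the two ends of the chain, S3 and C4 the two ends of the double bond, and each new bond joins one end of the chain to one end of the double bond. C2-N9 drops to a single bond, and S3-C4 drops to a single bond. The product has a new five-membered ring of C2, S3, C4, N1 and N9, and the formal charges are gone. C2 now bears the methyl group, the cyano group, S3 and N9, and it is a stereocentre, drawn with one configuration. C4 now bears S3, N1 and two methylene groups, and it is the spiro atom shared by the two rings. In this class two molecules meet at the saddle point; its barriers here are measured from the separated molecules, at B3LYP-D3(BJ)/def2-SVP, on that level's own geometries and harmonic frequencies, each gas ideal at 1 atm, 298.15 K. Zero-point energy, thermal enthalpy and entropy all change on the way up; the first two changes, and minus the temperature times the third, make the electronic barrier a free energy of activation. In electronic energy the barrier is 5.3 kcal/mol, in free energy 19.4 kcal/mol: this step's correction comes to +14.1 kcal/mol. The entropy term alone comes to +13.5 kcal/mol: at the saddle point two molecules move as one unit, and free motion has turned into vibration. Among 44 steps of this class the correction runs from +13.7 kcal/mol to +14.9 kcal/mol in four cases of five, with +14.4 kcal/mol as its median; the step told here lies inside that range. Adding 14.4 kcal/mol to the electronic barrier of each of these steps gave the one in free energy to within 0.7 kcal/mol in at least four cases in five: the margin to keep. For this step the sum is 19.7 kcal/mol, the computed barrier 19.4 kcal/mol: a gap of 0.3 kcal/mol, inside the margin.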